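The bonds to be made and broken stand in the labelled reaction `C[B:3](C)[CH2:4]/[CH:9]=[CH:6]\c1cccc(C#N)c1>>C[B:3](C)[C@@H:6](c1cccc(C#N)c1)[CH:9]=[CH2:4]`. As drawn, from left to right, this step is a 1,3-borotropic shift of an allylboron compound. One bond forms, B3-C6, and one bond breaks, B3-C4. The reactant `C[B:3](C)[CH2:4]/[CH:9]=[CH:6]\c1cccc(C#N)c1` is a neutral molecule with a single boron atom, B3. This boron atom carries three carbon substituents: two methyl groups and the methylene carbon C4. C4 is joined by a single bond to C9, and C9 is joined by a double bond to C6. C9 and C6 each bear one hydrogen, and C6 also bears a benzene ring. The double bond is drawn cis, with C4 and the benzene ring on the same side. The ring has a cyano group meta to the ring carbon bonded to C6. The three carbon atoms C4, C9 and C6 form the chain that the step rearranges, with B3 attached at C4 in the reactant. The two methyl groups stay on boron, and the benzene ring stays on C6. The cyano group appears unchanged on both sides of the reaction, and every hydrogen stays on its carbon. In the product `[CH2:4]=[CH:9][C@@H:6]([B:3](C)C)c1cccc(C#N)c1`, B3-C6 is the new bond, C4-C9 rises to a double bond and C9-C6 drops to a single bond. C4 is now a terminal methylene end bearing two hydrogens. C6 now bears B3, C9, the benzene ring and one hydrogen, and it is a stereocentre drawn with one configuration.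

Gas phase, electronic energies, barriers from the reactant at its lowest located minimum; the geometries come from B3LYP-D3(BJ)/def2-SVP. The barrier of this step: 18.7 kcal/mol at B3LYP/def2-SVP; 17.0 kcal/mol at B3LYP-D3(BJ)/def2-SVP; the move, -1.7 kcal/mol. Among the 47 steps of its class computed alike the median move is -2.5 kcal/mol; between -3.0 kcal/mol and -1.5 kcal/mol lie eight of ten: this step lies inside that span. The barrier at B3LYP/def2-SVP with the class's median added came within 1.0 kcal/mol of the barrier at B3LYP-D3(BJ)/def2-SVP in eight of ten or more of these steps: allow for as much on a next step of the class. For this step the sum is 16.2 kcal/mol and the barrier at B3LYP-D3(BJ)/def2-SVP 17.0 kcal/mol: 0.8 kcal/mol apart, within the allowance.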